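Bonds to make and break in `C[Si](C)(C)[C:1](=[CH2:6])/[C:3](Cl)=[CH:7]\[CH3:5]>>C[Si](C)(C)/[C:1]([CH3:6])=[C:3](\Cl)[CH:7]=[CH2:5]`: H5-C6 forms, H5-C5 breaks. As drawn, from left to right, this step is a [1,5]-sigmatropic hydrogen shift. Start with the reactant. It is an open chain of five carbons, in the order C6, C1, C3, C7, C5, with no ring anywhere and no formal charge on any atom. Two double bonds sit in that chain, joined through one single bond: the terminal one between C6 and C1, the inner one between C3 and C7. C6 is a methylene end with two hydrogens. C1 carries no hydrogen; its third neighbour is the silicon of a trimethylsilyl group. C3 carries no hydrogen either; its third neighbour is a chlorine. C7 has one hydrogen. C5 is a methyl carbon, and H5 is one of its three hydrogens. As drawn, C1 and C5 are cis across the double bond between C3 and C7. H5 leaves C5 and ends up on C6, at the opposite end of the chain. Along with that, C1-C6 drops to a single bond, C7-C3 drops to a single bond, C5-C7 rises to a double bond and C3-C1 rises to a double bond. New in the product: C6 is now a methyl carbon holding the former H5, and C5 is a methylene end with two hydrogens. C1 bears the silyl group and the new methyl, C3 bears the chlorine and the vinyl unit, and silicon and chlorine are cis across the new inner double bond. Electronic energies in the gas phase, barriers from the reactant at its lowest located minimum; both levels on geometries from B3LYP-D3(BJ)/def2-SVP. -0.4 kcal/mol: by so much this step's barrier moves from B3LYP/def2-SVP, 34.1 kcal/mol, to B3LYP-D3(BJ)/def2-SVP, 33.7 kcal/mol. Among the 502 steps of its class computed alike the median move is -1.2 kcal/mol; between -2.9 kcal/mol and +0.6 kcal/mol lie eight of ten: this step lies inside that span. The barrier at B3LYP/def2-SVP with the class's median added came within 1.8 kcal/mol of the barrier at B3LYP-D3(BJ)/def2-SVP in eight of ten or more of these steps: allow for as much on a next step of the class. For this step the sum is 32.9 kcal/mol and the barrier at B3LYP-D3(BJ)/def2-SVP 33.7 kcal/mol: 0.8 kcal/mol apart, within the allowance.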